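`c1coc([C@@H:1]([CH3:6])[O:7][CH:5]=[O:2])c1`

Notes on this one, straight from the drawing. C1 is a secondary carbon with four different neighbours: one hydrogen, the methyl carbon C6, the ester oxygen O7 and a furan ring. The attachment point on that ring is the carbon next to the ring oxygen. The furan ring has five atoms, four carbons and one oxygen. O7 links C1 to C5, and C5 is a formyl carbon, bearing one hydrogen and a double bond to O2. H6 is one of the three hydrogens on C6. The step as drawn: `c1coc([C@@H:1]([CH3:6])[O:7][CH:5]=[O:2])c1>>c1coc([CH:1]=[CH2:6])c1.[O:7]=[CH:5][OH:2]`. As drawn, from left to right, this step is an ester pyrolysis (syn elimination of an acid from a carboxylic or carbonic ester).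

The reactant is a formate ester whose alcohol part carries the furan ring. The products are a furan with a vinyl group on that same ring carbon, and formic acid. Read along the chain in the reactant: C6, C1, O7, C5, O2. H6 sits on one end of that chain and ends up on the other. Two bonds break, H6-C6 and C1-O7, and one forms, H6-O2. C6-C1 rises to a double bond, which makes C6 a methylene end and gives C1 three neighbours: its hydrogen, C6 and the furan ring. The stereocentre at C1 is gone. O7-C5 rises to a double bond and C5-O2 drops to a single bond, so O7 is now the carbonyl oxygen of formic acid and O2, bearing H6, is its hydroxyl oxygen. C5 keeps its hydrogen, and no bond of the furan ring changes. At the saddle point the reacting atoms H6, C6, C1, O7, C5 and O2 form a ring of six atoms.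

Geometries from B3LYP-D3(BJ)/def2-SVP; on them electronic energies in the gas phase, barriers from the reactant at its lowest located minimum. Between B3LYP-D3(BJ)/def2-SVP and B3LYP-D3(BJ)/def2-TZVP this step's barrier moves by -2.1 kcal/mol: from 39.9 kcal/mol to 37.8 kcal/mol. Of its class 151 steps are computed alike: for them that move has a median of -1.1 kcal/mol, and eight of ten lie between -1.7 kcal/mol and 0.0 kcal/mol: this step lies under the lower end of that span. Add the class's median to a barrier at B3LYP-D3(BJ)/def2-SVP: in eight of ten or more of these steps the sum lay within 1.1 kcal/mol of the barrier at B3LYP-D3(BJ)/def2-TZVP; on a next step of the class allow for as much. For this step too the sum came within the allowance: 38.8 kcal/mol, 1.0 kcal/mol from its barrier at B3LYP-D3(BJ)/def2-TZVP; that allowance is the span's longer side: a step can lie beyond the nearer end of the span and within the allowance; with nothing added the two barriers lie 2.1 kcal/mol apart; this step is one of the 151 steps counted. This step's barrier is better taken from ωB97M-V/def2-TZVP, which on the same geometries gives 47.2 kcal/mol.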